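`CC(C)/[N:6]=[C:5](\C)[CH:7]=[C:8](C)[CH3:4]`

Notes for later, so I can rerun this in my head. N6 carries an isopropyl group and sits double-bonded to C5, which bears a methyl group and is joined to C7. C7 holds one hydrogen and is double-bonded to C8. C8 bears two methyl groups, and one of them is C4, the carbon that holds H4.

The step as drawn: `CC(C)/[N:6]=[C:5](\C)[CH:7]=[C:8](C)[CH3:4]>>CC(C)[NH:6]/[C:5](C)=[CH:7]\[C:8](C)=[CH2:4]`.

The step drawn here, read from left to right, is a [1,5] sigmatropic shift of hydrogen from a methyl group, cis to the imine carbon and facing the lone pair of nitrogen, to the nitrogen of a 1-azadiene, giving a dienamine.

So H4-N6 forms and H4-C4 breaks. C4-C8 rises to a double bond, C7-C5 rises to a double bond, C8-C7 drops to a single bond and C5-N6 drops to a single bond. On the right-hand side N6 holds the former H4 and the isopropyl group, C5 and C7 share the double bond, and C4 has become a methylene end on C8.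

From the structures one would expect a thermally allowed shift through a single transition state, with the hydrogen shared between carbon and nitrogen. The forecaster reasoned that transfer to the more electronegative nitrogen would give that transition state some polar character, which would lower the barrier relative to an all-carbon shift. The forecaster judged the step close to thermoneutral, so the transition state should be central and the two bonds to H4 should change in step. The forecaster concluded that the path should have one stage, and it guessed a value for the barrier.

Now the path itself, from the reactant end. Energies are given in electronic energy at B3LYP-D3(BJ)/def2-SVP in the gas phase and a barrier is counted from the minimum at the reactant end of the path, unless something else is named. The bond orders are of Wiberg's kind, in the IAO basis.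

Start with H4 between C4 and N6: at 6% of the stretch of the path in which the bonds change, the electronic energy at B3LYP-D3(BJ)/def2-SVP in the gas phase is 8.6 kcal/mol above the minimum at the reactant end of the path, with H4-N6 at 1.92 Å (bond order 0.06), H4-C4 at 1.10 Å (0.88).

Where does the transition state lie? 45% of the stretch of the path in which the bonds change lies before the transition state. Look again at H4, C4 and N6 there: at 45% of the stretch of the path in which the bonds change, the electronic energy at B3LYP-D3(BJ)/def2-SVP in the gas phase is 23.6 kcal/mol above the minimum at the reactant end of the path, with H4-N6 at 1.32 Å (bond order 0.44), H4-C4 at 1.39 Å (0.45). For the place of the saddle point on the scale of bond change, the blind forecast that the transition state would be central holds: at the transition state the two forming and breaking bonds stand, on average, at 52% of their change in bond order; under 40% counts as early and over 60% as late, so it is central; the per cent of the stretch measures something else, the place on the way.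

And how do the two bonds to H4 line up? At the transition state, H4-C4 and H4-N6 are about equally far along. Bond by bond, H4-C4 is half changed at 44% of the stretch of the path in which the bonds change, and H4-N6 is half changed at 46% of that stretch. The blind forecast that the two bonds would change together along the path is left without a verdict here.

How high is the climb? The calculation gives a barrier of 27.6 kcal/mol above the minimum at the reactant end of the path, in electronic energy at ωB97M-V/def2-TZVP//B3LYP-D3(BJ)/def2-SVP in the gas phase. Beside it stands a barrier of 23.6 kcal/mol above the minimum at the reactant end of the path, in electronic energy at B3LYP-D3(BJ)/def2-SVP in the gas phase. The blind forecast of 32.0 kcal/mol for the barrier in electronic energy above the minimum at the reactant end of the path at B3LYP-D3(BJ)/def2-SVP in the gas phase turned out 8.4 kcal/mol too high.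

The path goes on beyond the point at 45% of the stretch of the path in which the bonds change: the energy there is still 22.4 kcal/mol above the minimum at the product end of the path. The step has a reaction energy that comes to 1.2 kcal/mol between the minima at the two ends of the path, in electronic energy at B3LYP-D3(BJ)/def2-SVP in the gas phase.

How many stages does the path have? The blind forecast that the path would run in one stage holds: the path has a single stage.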